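At the reactant end of the path, before any bond has started to change, one molecule stands alone, and the whole step runs inside it: `COC(OC)c1cc[n:3][c:1]([N:9]=[N+:8]=[N-:4])c1>>COC(OC)c1cc[n:3]2[c:1](c1)[n:9][n:8][n:4]2`

As drawn, from left to right, this step is an azide-tetrazole ring closure.

What is the reactant? It is a pyridine ring with two substituents. The ring nitrogen is N3, and the ring carbon C1, bonded to N3, carries the azide group. That group is a chain of three nitrogens: N9 sits on C1, N8 stands in the middle and N4 is the free end. The chain is drawn with two double bonds, a formal positive charge on N8 and a formal negative charge on N4.

What else sits on or next to the reacting atoms? C1 has two ring neighbours, N3 and a ring carbon that carries a hydrogen. N3 bears no substituent, and its other ring neighbour is also a carbon with a hydrogen. The remaining group is a dimethoxymethyl group, a carbon with one hydrogen and two methoxy groups. It stands on the ring carbon para to N3 and meta to C1, bonded to neither atom, and it is drawn the same on both sides of the arrow.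

Which bond forms? N3-N4 is the one new bond, and it joins the free end of the azide chain to the ring nitrogen.

Which bonds break, and which others change? As drawn, none breaks: every atom keeps the neighbours it had, and N3 and N4 each gain one. C1-N9, drawn single in the azide, gains double-bond character. N8-N4 joins the same two atoms on both sides of the arrow and ends up as a bond of the new ring.

What stands at the product end? The product is `COC(OC)c1cc[n:3]2[n:4][n:8][n:9][c:1]2c1`, an isomer of the reactant. It has a five-membered ring of four nitrogens and one carbon, fused to the six-membered ring. The two rings share N3 and C1. The formal charges of the azide chain are gone from the drawing.

Counted from the minimum at the reactant end of the path, the energies are electronic, at B3LYP-D3(BJ)/def2-SVP in the gas phase; how far a bond has come is measured by the share made of its change in Wiberg bond order from end to end of the path. 20.4 kcal/mol up to the saddle point, +0.7 kcal/mol from end to end of the path. At the saddle point N3-N4 measures 1.99 Å (bond order 0.44). The 382 steps of its class, computed alike, have a median of 36% for how far the forming bond has come at the saddle point, and eight of ten lie between 23% and 39%; here it is 36%: this step lies inside that span. Halved at the median of their reaction energies, +0.9 kcal/mol, these steps show a median of 25% at the saddle points of the half with the lower reaction energies and of 38% in the other half: in this class the bonds have come less far at the saddle points of the steps with the lower reaction energies; this step is of the half with the lower reaction energies. Beside two other classes computed alike, from the most downhill on, each with its median reaction energy and the median of how far the bonds have come at its saddle points: 46 steps of the kind a 1,3-dipolar cycloaddition of a nitrile ylide to an alkyne: -91.5 kcal/mol, 16%; 251 steps of the kind a [2+2] cycloaddition of two ketenes to a 4-alkylidene beta-lactone (the diketene type): -30.8 kcal/mol, 33%; this step's own class, 382 steps: +0.9 kcal/mol, 36%. Eight of ten or more of the steps of this step's class keep within 13 points of its median; allow for as much on a next step of the class; less far the lower that next step's reaction energy. With the geometries unchanged, a better level, ωB97M-V/def2-TZVP, gives this step a reaction energy of -5.1 kcal/mol. In electronic energy the step is therefore downhill, not uphill. At ωB97M-V/def2-TZVP the median reaction energy for this step's class would be about -5 kcal/mol in place of +0.9 kcal/mol, so over half of the steps counted for it are downhill, not uphill.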